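`[CH:3]#[N+:9][CH2-:1].COC[C:5]#[CH:8]>>COC[C:5]1=[CH:8][CH2:1][N:9]=[CH:3]1`

`C[C:3]#[N+:9][CH2-:1].COC[C:5]#[CH:8]>>COC[C:5]1=[CH:8][CH2:1][N:9]=[C:3]1C`

Taken from left to right as drawn, each of the two reactions is a 1,3-dipolar cycloaddition of a nitrile ylide to an alkyne.

The single change between the two structures is one group: the hydrogen member has a hydrogen atom where the methyl member has a methyl group. On the left-hand side of each member stand two molecules: the nitrile ylide, with C3 triple-bonded to N9 and N9 bonded to the methylene carbon C1, and an alkyne, with the triple bond C5-C8 and a methoxymethyl group on C5. On the right-hand side stands one molecule, a five-membered ring of C3, C5, C8, C1 and N9. In both members the right-hand side has two bonds that the left-hand side lacks, C3-C5 and C1-C8. No bond is gone; C5-C8 is a double bond on the right-hand side, and the carbon-nitrogen triple bond at C3 is a double bond there as well. The varied group stands on C3 on both sides, directly on an atom whose bonds change.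

Both reaction energies are defined alike: the difference between the separate, relaxed molecules of the two sides, with the left-hand side subtracted; the four reaction energies are electronic energies, computed at B3LYP-D3(BJ)/def2-SVP; a difference of 1.0 kcal/mol or less is too close to call; above that, the lower reaction energy is the more negative or less positive one; the four numbers rest on the structures optimised in the gas phase. The reaction energies in the gas phase are -93.7 kcal/mol (the hydrogen member) and -95.8 kcal/mol (the methyl member); the difference comes to 2.1 kcal/mol, and the lower value belongs to the methyl member. The hydrogen member has a reaction energy of -93.0 kcal/mol in a conductor-like polarizable continuum model of toluene, the methyl member one of -95.2 kcal/mol; the methyl member's reaction energy is the lower of the two, by 2.2 kcal/mol. The methyl member's reaction energy less the hydrogen member's equals the energy of an exchange on paper, in which the methyl member's reaction runs forwards and the hydrogen member's backwards. As the medium changes, the hydrogen member's reaction energy shifts by +0.7 kcal/mol, the methyl member's by +0.6 kcal/mol; the difference was -2.1 kcal/mol and becomes -2.2 kcal/mol: a change of 0.1 kcal/mol. Within the class (330 counted pairs from 305 reactions), a reaction energy shifts by 0.6 kcal/mol in the median, a difference by 0.2 kcal/mol (sizes only); eight in ten differences change by 0.3 kcal/mol at most; ranking is possible in the gas phase for 193 pairs: in the conductor-like model of toluene the ranking comes out the same in 183, opposite in none, too close to call in 10; this pair was itself counted for the class. On a further pair from this class, carry the difference in the gas phase over unchanged; eight times out of ten the difference in the conductor-like model of toluene lies within 0.3 kcal/mol of that; the ranking is kept in 183 of 193 ranked pairs; single reaction energies are shifted at least twice as much, 0.6 kcal/mol against 0.2 kcal/mol in the median; the counts compare one setting with the other and give no verdict on the continuum model. The rule, applied to this pair, misses by 0.1 kcal/mol, within the 0.3 kcal/mol allowed; the methyl member stays the lower member, in the gas phase and in the conductor-like model of toluene.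

How often such an estimate holds was counted on some computed cases of the class; for further cases it may hold less often.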